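`C[c:5]1[c:9](O)o[cH:2][cH:1]1`

As drawn, both members are five-membered rings holding one oxygen atom. That oxygen is flanked on one side by C9, which bears a hydroxyl group, and on the other by C2, which bears a hydrogen atom. C5, next to C9, carries a methyl group in both members. The hydrogen member is `C[c:5]1[cH:1][cH:2]o[c:9]1O` and gives `C[C:5]1=[CH:1][CH:2]2O[C:9]12O`; the methyl member is `C[c:1]1[cH:2]o[c:9](O)[c:5]1C` and gives `C[C:1]1=[C:5](C)[C@:9]2(O)O[C@H:2]12`. In each, C9-C2 forms across the ring, and the ring oxygen then bridges these two carbons in a three-membered ring fused to a four-membered carbon ring. The one change is the group on C1, hydrogen or methyl. C1 is bonded to C2 and takes no part in the new bond itself.

The forecaster reasoned that the shared skeleton would fix the main cost of the step in both members. It reasoned that C1 would become one end of the double bond left in the four-membered ring, and that a methyl group there should stabilise a localised double bond to a greater degree than it stabilises a position of the starting ring. The forecaster also expected the two neighbouring methyl groups to splay apart as the ring closes, with the transition state expected to share in that relief. Both effects were expected to point the same way, toward an easier passage for the methyl member.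

On the convention for what comes next: unless something else is named, an energy here is an electronic energy at ωB97M-V/def2-TZVP on geometries from B3LYP-D3(BJ)/def2-SVP in the gas phase, and a barrier is counted from the minimum at the reactant end of the path. For the effect of the change the calculation gives that the barrier in electronic energy above the minimum at the reactant end of the path at ωB97M-V/def2-TZVP//B3LYP-D3(BJ)/def2-SVP in the gas phase of the methyl member lies 3.4 kcal/mol below that of the hydrogen member. On the order of the two members, the blind forecast that the methyl member would have the lower barrier holds: the barrier in electronic energy above the minimum at the reactant end of the path at ωB97M-V/def2-TZVP//B3LYP-D3(BJ)/def2-SVP in the gas phase for the hydrogen member, 91.1 kcal/mol, is higher than that for the methyl member, 87.7 kcal/mol. On the size of the difference, the blind forecast of 1.5 kcal/mol for the gap by which the methyl member would lie below the other, both barriers taken in electronic energy above the minimum at the reactant end of the path at ωB97M-V/def2-TZVP//B3LYP-D3(BJ)/def2-SVP in the gas phase, came out 1.9 kcal/mol too small, which counts as a hit.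

The transition states are then taken up one quantity at a time, beginning with the new bond. Here by bond order is meant the Wiberg bond order in the IAO basis, at B3LYP-D3(BJ)/def2-SVP. For C9-C2 the calculation gives that the share of its change in bond order that C9-C2 has made at the transition state of the hydrogen member, 41%, and that at the transition state of the methyl member, 43%, are about the same. As to the place of the saddle point on the path, the transition state is central in both members. For the end of the step the calculation gives that the reaction energy in electronic energy between the minima at the two ends of the path at ωB97M-V/def2-TZVP//B3LYP-D3(BJ)/def2-SVP in the gas phase for the hydrogen member, 61.3 kcal/mol, is higher than that for the methyl member, 59.6 kcal/mol. On the geometries' own footing the calculation gives a barrier for the hydrogen member of 94.0 kcal/mol in electronic energy above the minimum at the reactant end of the path at B3LYP-D3(BJ)/def2-SVP in the gas phase. Beside it stands a barrier for the methyl member of 90.9 kcal/mol in electronic energy above the minimum at the reactant end of the path at B3LYP-D3(BJ)/def2-SVP in the gas phase.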